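`FC(F)(F)[C:5](=[CH2:8])[N-:4][N+:2]#[C:1]c1ccccc1Cl`

C1-C8 is the one bond that has to be made in `FC(F)(F)[C:5](=[CH2:8])[N-:4][N+:2]#[C:1]c1ccccc1Cl>>FC(F)(F)[C:5]1=[N:4][N:2]=[C:1](c2ccccc2Cl)[CH2:8]1`, and none breaks outright. Around it, N4-C5 rises to a double bond, C5-C8 drops to a single bond, and C1-N2 goes from triple to double as drawn. As drawn, from left to right, this step is a 1,5-electrocyclisation of an N-vinyl nitrile imine. The chain in the reactant runs from C1 through N2, N4 and C5 to C8, so its two ends are the atoms that have to meet. The reactant carries a formal negative charge on N4 and a formal positive charge on N2. The trifluoromethyl group stands on C5, the chlorophenyl ring stands on C1, and C8 is a methylene end. The product holds a five-membered ring with both nitrogens in it.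

Three questions are open. How close do the two ends of the chain stand at the saddle point, how far have the bonds moved there, and does charge pass between those two ends on the way? The optimised structure has a C1-C8 distance of 2.37 Å at the transition state, to be set against a C1-C8 distance of 1.51 Å at the product end of the path. By bond order is meant the Wiberg bond order in the IAO basis, by charge the IAO charge, at B3LYP-D3(BJ)/def2-SVP. The ring-closing contact appears as C1-C8 with a bond order of 0.34 at the transition state, and C1-C8 stands at 28% of its change in bond order. The other bonds show N4-C5 with a bond order of 1.33, C1-N2 with a bond order of 1.96 and C5-C8 with a bond order of 1.53. Where between reactant and product does this structure lie? The saddle point is early, and along the path the bonds change in one stage. For the charges, C1 carries a charge of 0.07 e on C1 at the reactant end of the path and a charge of 0.06 e on C1 at the transition state. The other end, C8, carries a charge of -0.35 e on C8 at the reactant end of the path and a charge of -0.35 e on C8 at the transition state.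

How high is the climb, and where does the step end? Unless the sentence names something else, read every energy as electronic energy with zero-point energy at ωB97M-V/def2-TZVP on geometries from B3LYP-D3(BJ)/def2-SVP in the gas phase and every barrier as measured from the minimum at the reactant end of the path. The climb to the saddle point comes out as a barrier that comes to 16.4 kcal/mol above the minimum at the reactant end of the path, in electronic energy with zero-point energy at ωB97M-V/def2-TZVP//B3LYP-D3(BJ)/def2-SVP in the gas phase. The step closes with a reaction energy that comes to -44.3 kcal/mol between the minima at the two ends of the path, in electronic energy with zero-point energy at ωB97M-V/def2-TZVP//B3LYP-D3(BJ)/def2-SVP in the gas phase.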